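`CO[CH2:6][C@H:9](C#N)[O:5][CH:8]=[O:1]>>CO/[CH:6]=[CH:9]\C#N.[O:5]=[CH:8][OH:1]`

`N#C[C@H:9]([CH2:6]C(F)(F)F)[O:5][CH:8]=[O:1]>>N#C/[CH:9]=[CH:6]\C(F)(F)F.[O:5]=[CH:8][OH:1]`

The pair shown is made of two reactions of a single class: each time, from left to right as drawn, an ester pyrolysis (syn elimination of an acid from a carboxylic or carbonic ester).

Both members start from one molecule built around the same formate ester, with its oxygen O5 on C9 and the cyano group on that same carbon. Both end as two molecules: formic acid and an alkene that carries the cyano group. The bond changes are the same in the two members. The new bond is H6-O1, and O1, the carbonyl oxygen of the ester, becomes the hydroxyl oxygen of the acid. H6-C6 breaks and C9-O5 breaks. C6-C9 rises to a double bond, which is the alkene of the right-hand side. O5-C8 rises to a double bond, and C8-O1 drops to a single bond.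

The one group that changes is the group on C6. The methoxy member has a methoxy group there, bound through its oxygen. The trifluoromethyl member has a trifluoromethyl group there, bound through its carbon. On the left-hand side, this group stands directly on C6, an atom whose bonds change, and C6 is next to C9, which holds the ester oxygen. On the right-hand side, the group is on C6 as an alkene carbon, with the cyano group on the other alkene carbon, C9.

Right-hand side less left-hand side, taken between the separate, relaxed molecules of the two sides: that is either member's reaction energy; lower means further towards the negative; at 1.0 kcal/mol or less apart, two reaction energies are too close to call; only the level changes; the reaction energies stay electronic and in the gas phase; the structures of reactants and products were optimised once, at B3LYP-D3(BJ)/def2-SVP, and both levels use them.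

The methoxy member has a reaction energy of 7.0 kcal/mol at M06-2X/def2-TZVP, the trifluoromethyl member one of 17.1 kcal/mol; the methoxy member's reaction energy is the lower of the two, by 10.1 kcal/mol.

For the reaction energy at ωB97M-V/def2-TZVP the calculation returns 6.7 kcal/mol for the methoxy member and 17.1 kcal/mol for the trifluoromethyl member: a difference of 10.4 kcal/mol, and the methoxy member lies lower.

Run the trifluoromethyl member's reaction forwards and the methoxy member's backwards, on paper: the energy of that exchange is the trifluoromethyl member's reaction energy less the methoxy member's.

Between M06-2X/def2-TZVP and ωB97M-V/def2-TZVP the shifts in reaction energy are -0.3 kcal/mol for the methoxy member, 0.0 kcal/mol for the trifluoromethyl member; the difference was +10.1 kcal/mol and becomes +10.4 kcal/mol: a change of 0.3 kcal/mol.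

From 216 reactions of this class 202 pairs were formed and counted: a pair's difference changes by a median of 0.3 kcal/mol, against 0.3 kcal/mol for a reaction energy alone, both as sizes; in eight pairs out of ten the change is 0.8 kcal/mol or less; 122 pairs can be ranked at M06-2X/def2-TZVP, and at ωB97M-V/def2-TZVP the ranking is unchanged in 110, reversed in none and lost, as too close, in 12; the pairs counted for the class include this pair.

For one more pair from the class, the difference at M06-2X/def2-TZVP is kept as the estimate at ωB97M-V/def2-TZVP, with 0.8 kcal/mol either way covering eight cases out of ten; the lower member stays the lower in 110 of 122 pairs that can be ranked; single reaction energies are shifted no more than differences in this class: 0.3 kcal/mol against 0.3 kcal/mol in the median; what is measured is the change of level, not the error of either level.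

For this pair the rule is off by 0.3 kcal/mol, a miss within the 0.8 kcal/mol that covers eight pairs in ten; at M06-2X/def2-TZVP as at ωB97M-V/def2-TZVP, the lower reaction energy belongs to the methoxy member.

How often such an estimate holds was counted on some computed cases of the class; for further cases it may hold less often.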